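Notes to self, one step, read from the structures: `Clc1ccc([CH:8]=[N+:3]=[N-:5])cc1.C1COC([C:4]#[CH:2])O1>>Clc1ccc([C@H:8]2[N:3]=[N:5][CH:2]=[C:4]2C2OCCO2)cc1`. Two bonds form, C8-C4 and N5-C2. Nothing is lost outright: C8-N3 drops to a single bond, and C4-C2 goes from triple to double. As drawn, from left to right, this step is a 1,3-dipolar cycloaddition of a diazo compound to an alkyne.

Now the partners. C8 carries the chlorophenyl group and one hydrogen, and N5 is the terminal nitrogen of the chain C8, N3, N5. C4 carries the dioxolane ring, and C2 is the alkyne end with its hydrogen. So C8-C4 joins the carbon end of the chain to the substituted alkyne carbon, and N5-C2 joins the nitrogen end to the unsubstituted one. The product holds a new five-membered ring, running C8, N3, N5, C2, C4.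

The saddle point and the minima on both sides were optimised at B3LYP-D3(BJ)/def2-SVP; the other two levels here are single points on those geometries. At the saddle point the reacting atoms form a ring of five atoms.

How high is the barrier at the level of the geometry itself? What do the two single points give? And how far does each of them stand from the first number?

For the bookkeeping: here the level is B3LYP-D3(BJ)/def2-SVP in the gas phase, energies are told in electronic energy and a barrier is measured from the complex of the two partners, save where something else is named. The step has a barrier of 16.1 kcal/mol at B3LYP-D3(BJ)/def2-SVP in the gas phase, in electronic energy, above the complex of the two partners. The first single point comes out with a barrier of 18.9 kcal/mol at B3LYP/def2-SVP//B3LYP-D3(BJ)/def2-SVP in the gas phase, in electronic energy, above the complex of the two partners. The second single point yields a barrier of 15.8 kcal/mol at PBE0-D3(BJ)/def2-TZVP//B3LYP-D3(BJ)/def2-SVP in the gas phase, in electronic energy, above the complex of the two partners.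

Now the reaction energies, in the same order of levels. The step has a -45.9 kcal/mol reaction energy at B3LYP-D3(BJ)/def2-SVP in the gas phase, in electronic energy, between the minima at the two ends of the path. The first single point comes out with a -43.6 kcal/mol reaction energy at B3LYP/def2-SVP//B3LYP-D3(BJ)/def2-SVP in the gas phase, in electronic energy, between the minima at the two ends of the path. The second single point yields a -52.5 kcal/mol reaction energy at PBE0-D3(BJ)/def2-TZVP//B3LYP-D3(BJ)/def2-SVP in the gas phase, in electronic energy, between the minima at the two ends of the path.

Last, the barrier differences against the level of the geometry. For the first single point, in electronic energy in the gas phase, the change from B3LYP-D3(BJ)/def2-SVP to B3LYP/def2-SVP//B3LYP-D3(BJ)/def2-SVP raises the barrier, counted from the complex of the two partners, by 2.8 kcal/mol. For the second single point, in electronic energy in the gas phase, the change from B3LYP-D3(BJ)/def2-SVP to PBE0-D3(BJ)/def2-TZVP//B3LYP-D3(BJ)/def2-SVP moves the barrier, counted from the complex of the two partners, by 0.3 kcal/mol: the two values count as about the same.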